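How does the barrier of `C[C:1](=O)[C:8](C)(CO)[CH3:2]>>C[CH:1]=O.C[C:8](CO)=[CH2:2]` depend on the kind of calculation, and what do I allow for on a next step of this sort?

C1-H2 is the bond to make; C2-H2 and C8-C1 are the bonds to break. In this step, as in every member of its class, a carbon-hydrogen bond forms, a carbon-carbon bond breaks, a carbon-hydrogen bond breaks and a carbon-carbon single bond becomes a double bond; the members are steps that start from one molecule, all from two public data sets and recomputed here. The class takes in which changing bonds share an atom and leaves out all else in a structure; in size the members go up to 10 non-hydrogen atoms.

The reactant `C[C:1](=O)[C:8](C)([CH3:2])CO` is an open-chain hydroxy ketone. C1 is its carbonyl carbon, bonded to the carbonyl oxygen, to a methyl group and to C8. C8 is a quaternary carbon: its four neighbours are C1, the methyl carbon C2, a second methyl group and a hydroxymethyl group. H2 is one of the three hydrogens on C2. C1 and C2 are both attached to C8 and stand one atom apart. The hydroxyl group sits on the hydroxymethyl carbon, one atom away from C8, and carries none of the changing bonds. At the saddle point C1, C8, C2 and H2 are the members of a ring of four atoms.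

One molecule gives two. The fragment holding C1 leaves as acetaldehyde `C[CH:1]=O`, where C1 now bears the former H2 as its aldehyde hydrogen. The other fragment is methallyl alcohol `[CH2:2]=[C:8](C)CO`: C8-C2 is the new double bond, and C2 is now a methylene end with two hydrogens.

Counted from the minimum at the reactant end of the path: electronic energies, gas phase, geometries from B3LYP-D3(BJ)/def2-SVP throughout. From M06-2X/def2-TZVP to ωB97M-V/def2-TZVP this step's barrier goes from 84.5 kcal/mol to 85.5 kcal/mol: by +1.0 kcal/mol. The 309 steps of its class computed alike show +0.2 kcal/mol in the median for that change, eight of ten between -1.6 kcal/mol and +1.3 kcal/mol: this step lies inside that span. The class's median move is small, +0.2 kcal/mol, so it is the allowance that counts; the barrier at ωB97M-V/def2-TZVP of a next step computed alike is estimated by its barrier at M06-2X/def2-TZVP with the class's median added, give or take 1.8 kcal/mol: eight of ten or more of the counted steps lay inside. Taken as it is, this step's barrier at M06-2X/def2-TZVP misses the one at ωB97M-V/def2-TZVP by 1.0 kcal/mol; the sum with the median, 84.7 kcal/mol, is 0.8 kcal/mol off, within the allowance. This step is one of the 309 steps counted.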